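Of the two new bonds that close this ring, which one gets made first?

Here is the step as drawn: `C1C[N+:4]([O-:1])=[CH:6]C1.CC(=O)N=[C:2]=[S:7]>>CC(=O)/N=[C:2]1\[C@H:6]2CCC[N:4]2[O:1][S:7]1`. As drawn, from left to right, this step is a 1,3-dipolar cycloaddition of a nitrone to an isothiocyanate. This way round at the carbon-sulfur double bond is one of several ways in which these two partners could add: at either double bond of the isothiocyanate group, and either way round at each; calculation alone does not settle which way such partners take in an experiment. Partner A is `[O-:1][N+:4]1=[CH:6]CCC1`, which bears O1, N4 and C6, and partner B is `CC(=O)N=[C:2]=[S:7]`, which bears C2 and S7.

Start with what the drawing tells a synthetic chemist. Partner A is a five-membered ring. In it, N4 carries O1 and a double bond to C6, and C6 bears one hydrogen and a ring methylene. Partner B has an acetyl group on a nitrogen, that nitrogen is doubly bonded to C2, and C2 is doubly bonded to S7. Two bonds form: C6-C2 joins the carbon of one partner to the carbon of the other, and O1-S7 ties up the other end. In the same step C6-N4 drops to a single bond, and C2-S7 drops to a single bond. The product carries a new five-membered ring fused to the old one, and the acetyl-bearing nitrogen stays doubly bonded to the ring.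

That leaves some plain questions. Do the two new bonds grow in step, or does one run ahead? Which partner hands electrons to the other? What does the step cost, and where does it end?

Go to the saddle point, which has a single imaginary frequency of 374i cm-1. In that mode, C6-C2 makes up 91% of the stretching of the two forming bonds in the imaginary mode. The optimised structure has 1.88 Å for C6-C2 and 2.55 Å for O1-S7 at the transition state. For scale, the finished ring has C6-C2 measuring 1.55 Å at the product end of the path and O1-S7 measuring 1.80 Å.

To put a figure on progress, a definition is needed: by bond order is meant the Wiberg bond order in the IAO basis, by charge the IAO charge, at B3LYP-D3(BJ)/def2-SVP. The new links stand at a bond order of 0.56 for C6-C2 at the transition state and a bond order of 0.24 for O1-S7, and the old double bonds stand at a bond order of 1.19 for C6-N4 and a bond order of 1.60 for C2-S7. C6-C2 has made 60% of its change in bond order, while O1-S7 has made 28% of its change in bond order. Along the path C6-C2 changes before O1-S7.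

Is there an intermediate to worry about on the way? The path has a single stage, and the transition state is central.

Now the electrons. Partner A has given up 0.32 e of charge at the transition state, and partner B has taken up 0.32 e of charge at the transition state. At the oxygen, the path starts from O1 with a charge of -0.51 e at the reactant end of the path and reaches O1 with a charge of -0.30 e at the transition state.

Finally, the cost. The level is ωB97M-V/def2-TZVP//B3LYP-D3(BJ)/def2-SVP in the gas phase, the energies are given in electronic energy with zero-point energy and a barrier is counted from the separated molecules, unless something else is named. The calculation arrives at a barrier that comes to 19.6 kcal/mol in electronic energy with zero-point energy above the separated molecules at ωB97M-V/def2-TZVP//B3LYP-D3(BJ)/def2-SVP in the gas phase. The step ends with a reaction energy of -3.2 kcal/mol in electronic energy with zero-point energy between the separate, relaxed molecules of the two sides at ωB97M-V/def2-TZVP//B3LYP-D3(BJ)/def2-SVP in the gas phase.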